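`[CH:3]#[N+:8][O-:2].C1CC[C:1](=[S:5])C1`

Five reacting atoms make up the ring in which the bonds change: C3, N8, O2, C1 and S5, with S5 closing back onto C3. Take none of that on trust; check it against the drawing, atom by atom. The reaction as drawn is `[CH:3]#[N+:8][O-:2].C1CC[C:1](=[S:5])C1>>C1CC[C:1]2(C1)[O:2][N:8]=[CH:3][S:5]2`. As drawn, from left to right, this step is a 1,3-dipolar cycloaddition of a nitrile oxide to a thiocarbonyl group.

On the left, C3 carries the only hydrogen of its molecule and is joined by a triple bond to N8. N8 bears a formal positive charge, and O2, bonded to N8 by a single bond, bears a formal negative charge. The other molecule is a ring of five carbon atoms, C1 and four methylene groups, and C1 holds S5 by a double bond. On the right, two bonds form: C3-S5 and O2-C1. S5-C1 drops to a single bond, and C3-N8 is drawn as a double bond. N8-O2 is drawn single on both sides of the arrow. The formal charges on N8 and O2 are gone on the right. C1 now belongs to two rings, the old ring of five carbon atoms and the new one that holds O2, N8, C3 and S5.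

Two conventions apply to every number from here on. The level is B3LYP-D3(BJ)/def2-SVP in the gas phase and the energies are given in electronic energy, unless something else is named; a barrier is counted from the complex of the two partners. The charges are IAO charges and the bond orders are of Wiberg's kind, in the IAO basis. The path runs in one stage.

Where along the path does the transition state lie? The transition state lies at 31% of the stretch of the path in which the bonds change. How far have the bond changes come at that point? Judged by how far the bond changes have come at the transition state, 25% on average (under 40% early, over 60% late), the transition state is early; the per cent of the stretch says where it lies on the way, which is another measure. How high does that saddle point stand? The calculation gives an 8.8 kcal/mol barrier in electronic energy above the complex of the two partners at B3LYP-D3(BJ)/def2-SVP in the gas phase. Beside it stands an 11.5 kcal/mol barrier in electronic energy above the complex of the two partners at ωB97M-V/def2-TZVP//B3LYP-D3(BJ)/def2-SVP in the gas phase.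

Now C3-S5 and O2-C1: what lengths and bond orders do they have at a point further along? At 48% of the stretch of the path in which the bonds change the electronic energy at B3LYP-D3(BJ)/def2-SVP in the gas phase is 5.1 kcal/mol above the complex of the two partners, with C3-S5 at 2.18 Å (bond order 0.58), O2-C1 at 2.25 Å (0.36). And what do the same two bonds show close to the edge of that stretch? At 97% of that stretch the energy is -28.1 kcal/mol, with C3-S5 at 1.80 Å (bond order 1.03), O2-C1 at 1.59 Å (0.83). At 97% of that stretch the path is not yet at its end: the energy there lies 4.1 kcal/mol above the minimum at the product end of the path. The step has a -32.2 kcal/mol reaction energy in electronic energy between the minima at the two ends of the path at B3LYP-D3(BJ)/def2-SVP in the gas phase. This step's reaction energy is better taken from ωB97M-V/def2-TZVP, which on the same geometries gives -40.7 kcal/mol.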